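Which bonds change in this step, and what does its barrier come to?

Begin with the groups in `C[C:6](=[O:3])[N-:1][N+:5]#[C:2]c1ccco1>>C[c:6]1[o:3][c:2](-c2ccco2)[n:5][n:1]1`. On the left, C6 carries a methyl group, a double bond to O3 and a single bond to N1, which makes C6 and O3 the carbonyl of an acetyl group. N1 bears the formal negative charge and no hydrogen; its two neighbours are C6 and N5. N5 bears the formal positive charge and is joined by a triple bond to C2. C2 in turn carries a furan ring, attached through the ring carbon next to the furan oxygen. Read along the chain, the atoms run O3, C6, N1, N5, C2, with O3 at one end and C2 at the other.

As drawn, from left to right, this step is a ring closure of an N-acyl nitrile imine to a 1,3,4-oxadiazole.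

The one bond that forms joins the two ends of that chain: C2-O3. No bond breaks in the drawing. Three bonds change order. C6-O3, a double bond on the left, drops to a single bond. N1-C6, single on the left, rises to a double bond. C2-N5, triple on the left, drops to a double bond. The product has a new five-membered ring of C2, O3, C6, N1 and N5, with O3 between the two carbons and the two nitrogens side by side. Both formal charges are gone. C6 now bears the methyl group and C2 the furan ring, while N1 and N5 carry no substituent.

Geometries from B3LYP-D3(BJ)/def2-SVP; on them electronic energies in the gas phase, barriers from the reactant at its lowest located minimum. This step's barrier is 5.7 kcal/mol at B3LYP-D3(BJ)/def2-SVP and 3.4 kcal/mol at ωB97M-V/def2-TZVP: it moves by -2.3 kcal/mol. In its class, 97 steps computed alike, the same change comes to -1.6 kcal/mol in the median and to between -2.3 kcal/mol and -1.4 kcal/mol in eight of ten: this step lies at the lower edge of that span. For a next step of this class computed alike: add the class's median to the barrier at B3LYP-D3(BJ)/def2-SVP and allow for 0.7 kcal/mol: in eight of ten or more of these steps the sum lay that near the barrier at ωB97M-V/def2-TZVP. This step's own sum, 4.1 kcal/mol, misses its barrier at ωB97M-V/def2-TZVP by 0.7 kcal/mol: within the allowance; taken as it is, the barrier at B3LYP-D3(BJ)/def2-SVP misses that at ωB97M-V/def2-TZVP by 2.3 kcal/mol; this step is one of the 97 steps counted.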